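Student: How high is the barrier of this step, and what does "the barrier" mean when several numbers can be quoted for it?

Tutor: Look at the drawing first: `C/[C:2](C1OCCO1)=[S+:1]\[O-:9].C[C:3]#[C:8]Br>>C[C@:2]1(C2OCCO2)[S:1][O:9][C:8](Br)=[C:3]1C`. C2 carries a methyl group and a dioxolane ring, and it is double-bonded to S1, which bears O9. In the alkyne, C3 carries a methyl group and C8 carries the bromine. Two bonds form, C2-C3 and O9-C8, while C2-S1 drops to a single bond and C3-C8 drops from a triple to a double bond. The reacting atoms make a ring of five atoms at the transition state.

As drawn, from left to right, this step is a 1,3-dipolar cycloaddition of a sulfine (a thiocarbonyl oxide) to an alkyne.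

The forecaster reasoned that the methyl group and the dioxolane ring on C2 would raise the barrier. It expected the alkyne to react less readily than an alkene would, because its pi system is stiffer. For the reaction energy the forecaster reasoned that two strong single bonds would replace a carbon-carbon pi bond and a weak carbon-sulfur pi interaction. It judged the sulfur-oxygen single bond a fragile link. On balance the step should run clearly downhill.

Now for the numbers, with one convention first: what follows is electronic energy at ωB97M-V/def2-TZVP on geometries from B3LYP-D3(BJ)/def2-SVP in the gas phase wherever nothing else is named, with each barrier counted from the separated molecules. The calculation finds a 26.8 kcal/mol barrier in electronic energy above the separated molecules at ωB97M-V/def2-TZVP//B3LYP-D3(BJ)/def2-SVP in the gas phase. The blind forecast of 22.0 kcal/mol for the barrier in electronic energy above the separated molecules at ωB97M-V/def2-TZVP//B3LYP-D3(BJ)/def2-SVP in the gas phase came out 4.8 kcal/mol too low.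

That is the first rung of a ladder of energies. The next rung is a 27.9 kcal/mol barrier in electronic energy with zero-point energy above the separated molecules at ωB97M-V/def2-TZVP//B3LYP-D3(BJ)/def2-SVP in the gas phase. The enthalpy of activation is the difference in enthalpy between the transition state and the starting point of the count. For this step that rung stands at a 27.3 kcal/mol barrier in enthalpy above the separated molecules at ωB97M-V/def2-TZVP//B3LYP-D3(BJ)/def2-SVP in the gas phase. Then comes a 40.5 kcal/mol barrier in free energy (harmonic, 1 atm) above the separated molecules at ωB97M-V/def2-TZVP//B3LYP-D3(BJ)/def2-SVP in the gas phase. A different treatment of the low modes gives a 41.1 kcal/mol barrier in free energy (low modes after Grimme, 1 atm) above the separated molecules at ωB97M-V/def2-TZVP//B3LYP-D3(BJ)/def2-SVP in the gas phase. Changing the standard state leaves us with a 38.6 kcal/mol barrier in free energy (harmonic, 1 M) above the separated molecules at ωB97M-V/def2-TZVP//B3LYP-D3(BJ)/def2-SVP in the gas phase and a 39.2 kcal/mol barrier in free energy (low modes after Grimme, 1 M) above the separated molecules at ωB97M-V/def2-TZVP//B3LYP-D3(BJ)/def2-SVP in the gas phase.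

Next, where does the count start? The two molecules can also begin from the complex they form, and that zero gives a 31.9 kcal/mol barrier in electronic energy above the complex of the two partners at ωB97M-V/def2-TZVP//B3LYP-D3(BJ)/def2-SVP in the gas phase. Counted from the complex of the two partners the barrier in electronic energy at B3LYP-D3(BJ)/def2-SVP in the gas phase is 7.7 kcal/mol higher than counted from the separated molecules. Keep basis-set superposition in mind: with a double-zeta basis, partners that sit close use each other's basis functions, so the complex and the saddle point both come out a few kcal/mol too low relative to the separated molecules. In free energy, that same zero gives a 34.5 kcal/mol barrier in free energy (low modes after Grimme, 1 atm) above the complex of the two partners at ωB97M-V/def2-TZVP//B3LYP-D3(BJ)/def2-SVP in the gas phase.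

Last, where does the step lead? The step has a reaction energy of -54.9 kcal/mol in electronic energy between the separate, relaxed molecules of the two sides at ωB97M-V/def2-TZVP//B3LYP-D3(BJ)/def2-SVP in the gas phase. As for the energy of the whole step, the blind forecast of -30.0 kcal/mol for the reaction energy in electronic energy between the separate, relaxed molecules of the two sides at ωB97M-V/def2-TZVP//B3LYP-D3(BJ)/def2-SVP in the gas phase came out 24.9 kcal/mol too high. The path has a reaction energy of -49.5 kcal/mol in electronic energy between the minima at the two ends of the path at ωB97M-V/def2-TZVP//B3LYP-D3(BJ)/def2-SVP in the gas phase.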